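`Cl[C:8]#[N+:4][O-:6].COC[C:5]#[N:2]`

Chlorine is the one substituent on C8 of the nitrile oxide `Cl[C:8]#[N+:4][O-:6]`. C8 carries this chlorine atom and a triple bond to N4, and N4 carries O6, with a formal positive charge on N4 and a formal negative charge on O6. O6 is the terminal atom of this chain and bears no further group. The partner `COC[C:5]#[N:2]` is a nitrile: C5 of its cyano group is triple-bonded to N2, and the group on C5 is a methoxymethyl group, whose methylene carbon stands next to the reacting carbon and links it to the ether oxygen. N2 is a terminal atom and bears no further group. The reaction as drawn is `Cl[C:8]#[N+:4][O-:6].COC[C:5]#[N:2]>>COC[c:5]1[o:6][n:4][c:8](Cl)[n:2]1`. As drawn, from left to right, this step is a 1,3-dipolar cycloaddition of a nitrile oxide to a nitrile.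

Each partner offers two ends to the other. The ends of the nitrile oxide are C8 and O6, and the ends of the nitrile are N2 and C5. As drawn, they pair crosswise: C8 meets N2, and O6 meets C5. Two bonds form, C8-N2 and O6-C5. The triple bond C8-N4 drops to a double bond, and the triple bond N2-C5 drops to a double bond. N4 and O6 stay bonded to each other. In the optimised transition state, the reacting atoms C8, N4, O6, C5 and N2 form a ring of five atoms. The product `COC[c:5]1[o:6][n:4][c:8](Cl)[n:2]1` holds a new five-membered ring, in ring order O6, C5, N2, C8, N4; N4 and O6 are neutral as drawn, C5 bears the methoxymethyl group and C8 bears the chlorine atom.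

Geometries from B3LYP-D3(BJ)/def2-SVP; on them electronic energies in the gas phase, barriers from the separated molecules. From B3LYP/def2-SVP to B3LYP-D3(BJ)/def2-SVP this step's barrier goes from 9.8 kcal/mol to 5.4 kcal/mol: by -4.4 kcal/mol. Of its class 63 steps are computed alike: for them that move has a median of -4.9 kcal/mol, and eight of ten lie between -5.7 kcal/mol and -4.2 kcal/mol: this step lies inside that span. A next step of this class computed alike: its barrier at B3LYP/def2-SVP plus the class's median, give or take 0.8 kcal/mol, is what to expect at B3LYP-D3(BJ)/def2-SVP: it held in eight of ten or more of these steps. This step's own sum, 4.9 kcal/mol, misses its barrier at B3LYP-D3(BJ)/def2-SVP by 0.5 kcal/mol: within the allowance; with nothing added the two barriers lie 4.4 kcal/mol apart; this step is itself among the 63 steps counted.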